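`COC(=O)[C:1]1=[C:9](OC)[N:10](C)[C:7](=[O:2])[C:5]1=[O:3]>>COC(=O)[C:1](/[C:9](OC)=[N:10]/C)=[C:5]=[O:3].[C-:7]#[O+:2]`

`COC(=O)[C:1]1=[C:9](C(F)(F)F)[N:10](C)[C:7](=[O:2])[C:5]1=O>>COC(=O)[C:1](/[C:9](C(F)(F)F)=[N:10]/C)=[C:5]=O.[C-:7]#[O+:2]`

Each of the two reactions drawn here, read from left to right, is a loss of carbon monoxide from a pyrrole-2,3-dione to an imidoylketene.

Both reactions start from the same kind of molecule, a five-membered ring with one nitrogen atom, and the same bonds change in each. Going round the ring of either reactant, N10 carries a methyl group and is bonded to C7, a carbonyl carbon with its oxygen O2. C7 is bonded to C5, a second carbonyl carbon. C5 is bonded to C1, which carries a methyl ester group and has a double bond to C9, and C9 is bonded to N10. Two bonds break: N10-C7 and C7-C5. The ring opens, and C7 departs with O2 as carbon monoxide. N10-C9 rises to a double bond, C1-C9 drops to a single bond, C5-C1 rises to a double bond, and C7-O2 rises to a triple bond. The other product in each case is an open chain: C5 with its oxygen forms the ketene end on C1, C1 keeps the ester group, and C9 is the imine carbon, with the methyl group still on N10. The one difference is the group on C9: the methoxy member has a methoxy group there, the trifluoromethyl member a trifluoromethyl group. C9 is an end of neither of the two breaking bonds; it is bonded directly to N10, an end of N10-C7.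

Which barrier is the lower is said only for gaps over 1.0 kcal/mol; a barrier means, for both members, the height above the reactant at its lowest located minimum; every barrier below is computed at B3LYP-D3(BJ)/def2-SVP in the gas phase; one set of geometries, from B3LYP-D3(BJ)/def2-SVP, serves both kinds of energy, and the harmonic frequencies come from there too; for the free energies every molecule counts as an ideal gas at 1 atm and 298.15 K.

In electronic energy, the methoxy member has a barrier of 46.6 kcal/mol and the trifluoromethyl member one of 43.3 kcal/mol: the trifluoromethyl member has the lower barrier, by 3.3 kcal/mol.

In free energy the barrier is 42.2 kcal/mol for the methoxy member and 39.3 kcal/mol for the trifluoromethyl member: the two lie 2.9 kcal/mol apart, and the trifluoromethyl member has the lower barrier.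

The barriers move by -4.4 kcal/mol for the methoxy member and by -4.0 kcal/mol for the trifluoromethyl member between electronic energy and free energy: the gap (the trifluoromethyl member's barrier less the methoxy member's) goes from -3.3 kcal/mol to -2.9 kcal/mol and so moves by 0.4 kcal/mol.

Taking the counted pairs of the class together, 202 pairs of 139 reactions, by size, the median move is 4.6 kcal/mol for a barrier and 0.3 kcal/mol for a gap, and eight gaps of ten move by 0.8 kcal/mol or less; among the 139 pairs with a called gap in electronic energy the order is the same in free energy for 133, the other way round for none and too close to call for 6; the count takes in this pair too.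

Should a further pair of this class come up, the gap in electronic energy carries over to free energy as it is, within 0.8 kcal/mol in eight cases of ten; a single barrier is another matter: its median move, 4.6 kcal/mol, is at least twice the gap's, 0.3 kcal/mol; these numbers leave aside how near the harmonic treatment comes to the truth.

This pair's own move of the gap, 0.4 kcal/mol, lies within the 0.8 kcal/mol that covers eight cases of ten; and the order stands: the lower barrier is the trifluoromethyl member's in electronic energy and in free energy.

How often such an estimate holds was counted on some computed cases of the class; for further cases it may hold less often.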